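What should I allow for when the barrier of this step comes from two kinds of calculation?

Let us take it from the drawing and look at what sits on the reacting atoms: `O=C(C(F)(F)F)[C:3]#[N+:8][S-:1].CC(C)(C)[C:7]#[CH:5]>>CC(C)(C)[c:7]1[s:1][n:8][c:3](C(=O)C(F)(F)F)[cH:5]1`. As drawn, from left to right, this step is a 1,3-dipolar cycloaddition of a nitrile sulfide to an alkyne.

The nitrile sulfide is `O=C([C:3]#[N+:8][S-:1])C(F)(F)F`. Its three reacting atoms run in a chain, C3, N8, S1. C3 is triply bonded to N8, N8 carries the formal positive charge, and S1, at the end of the chain, carries the formal negative charge and bears nothing else. At the other side of C3 stands a trifluoroacetyl group: a carbonyl carbon sits right next to the reacting carbon, and the trifluoromethyl group sits on that carbonyl carbon. The alkyne is `[CH:5]#[C:7]C(C)(C)C`. Its two reacting atoms differ as drawn: C7 bears a tert-butyl group, whose quaternary carbon sits right beside the triple bond, and C5 bears a hydrogen atom.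

Two bonds form, and the drawing tells which ends meet. C3-C5 joins the carbon of the nitrile sulfide to the hydrogen-bearing alkyne carbon, and S1-C7 joins the sulfur to the carbon with the tert-butyl group. C3-N8 and C5-C7, each a triple bond in the reactants, remain as ring bonds that are no longer triple. The product is a neutral five-membered ring of one sulfur, one nitrogen and three carbons. In it C3 still bears the trifluoroacetyl group, C5 its hydrogen and C7 the tert-butyl group, and the sulfur and nitrogen bear no substituent.

Geometries from B3LYP-D3(BJ)/def2-SVP; on them electronic energies in the gas phase, barriers from the complex of the two partners. A complex of the two molecules lies 7.1 kcal/mol below them at B3LYP-D3(BJ)/def2-SVP, and the saddle point 0.9 kcal/mol below them: counted from the separated molecules the barrier would be negative, so the barriers here count from the complex. One caution: in a basis of this size each partner borrows the other's basis functions once the two are close, which lowers the complex and the transition state by a few kcal/mol against the separated molecules (basis-set superposition). From B3LYP-D3(BJ)/def2-SVP to B3LYP-D3(BJ)/def2-TZVP this step's barrier goes from 6.2 kcal/mol to 7.0 kcal/mol: by +0.8 kcal/mol. Its class, 363 steps computed alike, has a median of +0.5 kcal/mol for that change, with eight of ten from -0.4 kcal/mol to +1.0 kcal/mol: this step lies inside that span. The class's median move, +0.5 kcal/mol, is small: what counts on a next step of this class computed alike is the allowance: the barrier at B3LYP-D3(BJ)/def2-SVP with the median added came within 0.9 kcal/mol of the barrier at B3LYP-D3(BJ)/def2-TZVP in eight of ten or more of these steps. This step's own sum, 6.7 kcal/mol, misses its barrier at B3LYP-D3(BJ)/def2-TZVP by 0.3 kcal/mol: within the allowance; with nothing added the two barriers lie 0.8 kcal/mol apart; this step is one of the 363 steps counted.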